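How high is the barrier of the step below, and how far does that number differ from level to level on one set of geometries?

The bonds to make and break are read off `CC(=O)OC[C:6](COC(C)=O)=[CH:8][CH2:9][N:2]=[N+:5]=[N-:7]>>CC(=O)OC[C:6](COC(C)=O)([CH:8]=[CH2:9])[N:7]=[N+:5]=[N-:2]`: N7-C6 forms and N2-C9 breaks. The terminal nitrogen N7 attaches to C6, the carbon that carries the two acetoxymethyl groups, while N2 parts from the methylene carbon C9. C9-C8 rises to a double bond and C8-C6 drops to a single bond, so the alkene moves from C6 and C8 to C8 and C9. N5 stays the central nitrogen of the azide on both sides. As drawn, from left to right, this step is a [3,3]-sigmatropic shift of an allylic azide (Winstein rearrangement).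

The saddle point and the minima on both sides were optimised at B3LYP-D3(BJ)/def2-SVP, and each other level is a single point on those structures. How high does this step lie, and what does each single point do to that number? What follows is electronic energy at B3LYP-D3(BJ)/def2-SVP in the gas phase wherever nothing else is named, with each barrier counted from the reactant at its lowest located minimum.

Start with the first single point: with B3LYP-D3(BJ)/def2-SVP as the reference, M06-2X/6-31G(d)//B3LYP-D3(BJ)/def2-SVP gives a barrier, counted from the reactant at its lowest located minimum, that is 2.4 kcal/mol higher, in electronic energy in the gas phase. The second single point has the same functional with another basis set: with B3LYP-D3(BJ)/def2-SVP as the reference, M06-2X/def2-TZVP//B3LYP-D3(BJ)/def2-SVP gives a barrier, counted from the reactant at its lowest located minimum, that is 3.3 kcal/mol higher, in electronic energy in the gas phase. As for the height of the saddle point itself, level after level on the same structures (the saddle point and the minima on both sides, from B3LYP-D3(BJ)/def2-SVP), the barrier in electronic energy above the reactant at its lowest located minimum in the gas phase reads 24.0 kcal/mol at B3LYP-D3(BJ)/def2-SVP, 26.4 kcal/mol at M06-2X/6-31G(d) and 27.3 kcal/mol at M06-2X/def2-TZVP.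

Reactant and product carry the same azide group and the same two ester groups, with the alkene in another place. How do the two ends of the step stand to each other in energy? The calculation has a reaction energy of -0.9 kcal/mol in electronic energy between the reactant and the product, each at its lowest located minimum at B3LYP-D3(BJ)/def2-SVP in the gas phase. The first single point gives a reaction energy of -1.0 kcal/mol in electronic energy between the reactant and the product, each at its lowest located minimum at M06-2X/6-31G(d)//B3LYP-D3(BJ)/def2-SVP in the gas phase. The second gives a reaction energy of -1.0 kcal/mol in electronic energy between the reactant and the product, each at its lowest located minimum at M06-2X/def2-TZVP//B3LYP-D3(BJ)/def2-SVP in the gas phase.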